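`CCC[C:5]1([S@@:9](C)=[O:6])CC[CH2:4]1`

C5 is a ring carbon of a cyclobutane that bears no hydrogen: it carries a propyl chain and the sulfur S9 of a sulfoxide group, and S9 holds a methyl group and the oxygen O6. Next to C5 in the ring stands C4, a methylene carbon, and one of its two hydrogens is H4. The other two ring carbons carry nothing of note. The reaction as drawn is `CCC[C:5]1([S@@:9](C)=[O:6])CC[CH2:4]1>>CCC[C:5]1=[CH:4]CC1.C[S:9][OH:6]`.

Reading across the arrow, H4-O6 forms, and H4-C4 and C5-S9 both break. C4-C5 rises to a double bond, and S9-O6 drops to a single bond. The ring of four carbons survives in the alkene `CCC[C:5]1=[CH:4]CC1`. The sulfur leaves C5 and ends in `C[S:9][OH:6]`, where S9 keeps its methyl group and O6 carries the former H4. The step drawn here, read from left to right, is a sulfoxide syn elimination.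

The saddle point and the minima on both sides were optimised at B3LYP-D3(BJ)/def2-SVP in the gas phase, and every other level named here is a single point on those structures. Two questions are open. How high is the barrier of this step at each level, and what reaction energy goes with it? And how many kcal/mol separate each barrier from the one at the level of the geometry?

What follows is electronic energy at B3LYP-D3(BJ)/def2-SVP in the gas phase, with each barrier counted from the reactant at its lowest located minimum, wherever nothing else is named. For the level of the geometry itself, the calculation gives a barrier of 26.8 kcal/mol in electronic energy above the reactant at its lowest located minimum at B3LYP-D3(BJ)/def2-SVP in the gas phase. The step as a whole carries a 17.1 kcal/mol reaction energy in electronic energy between the separate, relaxed molecules of the two sides at B3LYP-D3(BJ)/def2-SVP in the gas phase.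

On the same structures, the sulfoxide now faces a barrier of 28.9 kcal/mol in electronic energy above the reactant at its lowest located minimum at B3LYP/6-31G(d)//B3LYP-D3(BJ)/def2-SVP in the gas phase. Its products come with an 11.1 kcal/mol reaction energy in electronic energy between the separate, relaxed molecules of the two sides at B3LYP/6-31G(d)//B3LYP-D3(BJ)/def2-SVP in the gas phase. In terms of the shift, set against B3LYP-D3(BJ)/def2-SVP, B3LYP/6-31G(d)//B3LYP-D3(BJ)/def2-SVP raises the barrier, counted from the reactant at its lowest located minimum, by 2.1 kcal/mol; both barriers are in electronic energy in the gas phase.

Keeping that basis set, the single points on the same geometries yield a barrier of 30.4 kcal/mol in electronic energy above the reactant at its lowest located minimum at B3LYP-D3(BJ)/6-31G(d)//B3LYP-D3(BJ)/def2-SVP in the gas phase. For the two sides there is a 20.3 kcal/mol reaction energy in electronic energy between the separate, relaxed molecules of the two sides at B3LYP-D3(BJ)/6-31G(d)//B3LYP-D3(BJ)/def2-SVP in the gas phase. Set against B3LYP-D3(BJ)/def2-SVP, B3LYP-D3(BJ)/6-31G(d)//B3LYP-D3(BJ)/def2-SVP raises the barrier, counted from the reactant at its lowest located minimum, by 3.6 kcal/mol; both barriers are in electronic energy in the gas phase.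

Another functional enters, with the basis set of the geometry's own level, and the step has a barrier of 29.1 kcal/mol in electronic energy above the reactant at its lowest located minimum at PBE0-D3(BJ)/def2-SVP//B3LYP-D3(BJ)/def2-SVP in the gas phase. Its overall balance is a 21.0 kcal/mol reaction energy in electronic energy between the separate, relaxed molecules of the two sides at PBE0-D3(BJ)/def2-SVP//B3LYP-D3(BJ)/def2-SVP in the gas phase. Set against B3LYP-D3(BJ)/def2-SVP, PBE0-D3(BJ)/def2-SVP//B3LYP-D3(BJ)/def2-SVP raises the barrier, counted from the reactant at its lowest located minimum, by 2.3 kcal/mol; both barriers are in electronic energy in the gas phase.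

With that functional and another basis set, the same geometries carry a barrier of 35.7 kcal/mol in electronic energy above the reactant at its lowest located minimum at PBE0-D3(BJ)/def2-TZVP//B3LYP-D3(BJ)/def2-SVP in the gas phase. The products come with a 26.5 kcal/mol reaction energy in electronic energy between the separate, relaxed molecules of the two sides at PBE0-D3(BJ)/def2-TZVP//B3LYP-D3(BJ)/def2-SVP in the gas phase. Set against B3LYP-D3(BJ)/def2-SVP, PBE0-D3(BJ)/def2-TZVP//B3LYP-D3(BJ)/def2-SVP raises the barrier, counted from the reactant at its lowest located minimum, by 8.9 kcal/mol; both barriers are in electronic energy in the gas phase.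

A further functional and a further basis set come last, and on the same structures they yield a barrier of 34.1 kcal/mol in electronic energy above the reactant at its lowest located minimum at ωB97X-D/6-311+G(d,p)//B3LYP-D3(BJ)/def2-SVP in the gas phase. For the two sides there is then a 16.0 kcal/mol reaction energy in electronic energy between the separate, relaxed molecules of the two sides at ωB97X-D/6-311+G(d,p)//B3LYP-D3(BJ)/def2-SVP in the gas phase. Set against B3LYP-D3(BJ)/def2-SVP, ωB97X-D/6-311+G(d,p)//B3LYP-D3(BJ)/def2-SVP raises the barrier, counted from the reactant at its lowest located minimum, by 7.3 kcal/mol; both barriers are in electronic energy in the gas phase. Outside that comparison, ωB97M-V/def2-TZVP, which benchmarks usually find more accurate, gives this step a barrier of 39.7 kcal/mol and a reaction energy of +23.0 kcal/mol on the same geometries.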